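Student: When these two molecules close up into the ring, do both new bonds form in one go, and what does that cost?

Tutor: Of the two new ring bonds, which one has come further at the saddle point? Let us work toward that from the structures. Here is the reaction as drawn: `FC(F)(F)[C:4]#[N+:5][O-:6].CN(Cc1ccccc1)[C:9]#[N:2]>>CN(Cc1ccccc1)[c:9]1[o:6][n:5][c:4](C(F)(F)F)[n:2]1`. As drawn, from left to right, this step is a 1,3-dipolar cycloaddition of a nitrile oxide to a cyano group. Partner A is `[O-:6][N+:5]#[C:4]C(F)(F)F`, which bears C4, N5 and O6, and partner B is `CN([C:9]#[N:2])Cc1ccccc1`, which bears N2 and C9.

Read the drawing atom by atom. In partner A, C4 carries the trifluoromethyl group and is joined by a triple bond to N5, which bears the formal positive charge. O6 is bonded to N5 and bears the formal negative charge. In partner B, C9 is joined by a triple bond to N2. C9 is also bonded to a nitrogen that carries a methyl group and a benzyl group. In the product, C4 is bonded to N2 and O6 to C9, and the atoms O6, N5, C4, N2 and C9 make up a five-membered ring. Two bonds form, then: C4-N2 and O6-C9. The two ends of each partner differ, so three questions stay open. Do the two bonds grow in one stage or in two? How far has each come at the saddle point? And which partner gives electrons to the other?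

Take the geometry first. The optimised structure has C4-N2 at 1.89 Å and O6-C9 at 2.87 Å at the transition state. The path finishes with C4-N2 measuring 1.36 Å at the product end of the path and O6-C9 measuring 1.35 Å.

For a measure of progress we need bond orders: bond orders are Wiberg bond orders in the IAO basis and charges are IAO charges, at B3LYP-D3(BJ)/def2-SVP. In the new ring bonds the calculation has C4-N2 with a bond order of 0.38 at the transition state and O6-C9 with a bond order of 0.10. How far is that along the road from the partners to the product? C4-N2 has covered 30% of the way to its product bond order at the transition state, and O6-C9 has covered 9% of the way to its product bond order. On average the two forming bonds stand at 19% of their change in bond order, and the saddle point is early. Which bond has come further? At the transition state, C4-N2 is further along than O6-C9. As for the sequence, along the path O6-C9 lags behind C4-N2, and along the path the bonds change in one stage. The motion across the saddle point carries a single imaginary frequency of 416i cm-1, and C4-N2 makes up 81% of the stretching of the two forming bonds in the imaginary mode.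

Which partner gives electrons? Partner B has given up 0.15 e of charge at the transition state, and partner A has taken up 0.15 e of charge at the transition state. Among the frontier orbitals, the gap from the HOMO of partner B to the LUMO of partner A at B3LYP-D3(BJ)/def2-SVP, 5.7 eV, is smaller than the gap from the HOMO of partner A to the LUMO of partner B at B3LYP-D3(BJ)/def2-SVP, 7.6 eV.

Now to your question of cost. Unless something else is named, barriers are counted from the complex of the two partners and given in electronic energy, in the gas phase, at B3LYP-D3(BJ)/def2-TZVP//B3LYP-D3(BJ)/def2-SVP. What does it take to bend each partner into shape, and what comes back once they interact? The 17.0 kcal/mol of electronic energy to distort partner A, the 2.0 kcal/mol of electronic energy to distort partner B and the electronic interaction energy of -13.7 kcal/mol between them add up to the barrier of 5.3 kcal/mol in electronic energy above the separated molecules at B3LYP-D3(BJ)/def2-SVP in the gas phase. For the height of the step, the calculation arrives at a barrier that comes to 14.7 kcal/mol in electronic energy above the complex of the two partners at B3LYP-D3(BJ)/def2-TZVP//B3LYP-D3(BJ)/def2-SVP in the gas phase. And where does the step end? It ends with a reaction energy of -57.1 kcal/mol in electronic energy between the minima at the two ends of the path at B3LYP-D3(BJ)/def2-TZVP//B3LYP-D3(BJ)/def2-SVP in the gas phase.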